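At first sight the forecaster pictured a bicyclic lactone whose bridge came from a pyrone cycloaddition. The step as drawn is `O=[C:7]1[O:8][C@@H:3]2[CH:1]=[CH:6][C@@:4]1(C(F)(F)F)[C:2](c1cccs1)=[CH:11]2>>O=[C:7]=[O:8].FC(F)(F)[c:4]1[cH:6][cH:1][cH:3][cH:11][c:2]1-c1cccs1`. As drawn, from left to right, this step is a retro-Diels-Alder loss of carbon dioxide from the bicyclic adduct of a 2-pyrone and an alkyne.

The reactant is built on a six-membered carbon ring of C1, C6, C4, C2, C11 and C3, with double bonds drawn between C1 and C6 and between C2 and C11. C3 and C4 are the bridgeheads. C3 carries a hydrogen and the lactone oxygen O8, while C4 carries the trifluoromethyl group and the carbonyl carbon C7. C7 and O8 are joined to each other, so the lactone spans the ring as a bridge of two atoms. C2, the neighbour of C4, bears the thienyl group. Two bonds break as drawn, C4-C7 and C3-O8, and the drawing shows no new bond between atoms of separate fragments. C7, O8 and the carbonyl oxygen end up as carbon dioxide, `O=C=O`. The six ring carbons end up as the benzene ring of `FC(F)(F)[c:4]1[cH:6][cH:1][cH:3][cH:11][c:2]1-c1cccs1`, where the trifluoromethyl group on C4 and the thienyl group on C2 stand on neighbouring carbons.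

The forecaster reasoned that the new benzene ring and the free carbon dioxide would supply an enormous driving force. It thought that entropy would bring the free-energy barrier below the electronic one. It judged that the thienyl group on C2 would stabilise the transition state slightly, and it expected the trifluoromethyl group to raise the barrier only modestly. The forecaster reasoned that C4-C7 and C3-O8 would both lengthen and stay partially broken at the transition state. It argued that the trifluoromethyl group on C4 should destabilise any positive charge developing there. The forecaster thought that C3-O8 should be the more stretched, with the better leaving character. It expected the carbon-carbon bond to be the longer of the two at the transition state. The forecaster reasoned that stabilisation of the new ring should begin as soon as the bonds stretch. It concluded that the transition state should be central.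

The calculation follows the same atoms from the bicycle to the two products. The path has a single stage. The optimised reactant has C4-C7 measuring 1.57 Å at the reactant end of the path and C3-O8 measuring 1.47 Å. At the carbon end of the bridge the calculation has C4-C7 measuring 1.80 Å at the transition state. The forecast of 2.20 Å for C4-C7 came out 0.40 Å too long. At the oxygen end of the bridge the same geometry has C3-O8 measuring 1.90 Å. The forecast of 2.05 Å for C3-O8 came out 0.15 Å too long, which counts as a hit. The forecast that the carbon-carbon bond would be the longer of the two at the transition state does not hold.

The electronic structure of that geometry comes next. The charges are IAO charges and the bond orders are of Wiberg's kind, in the IAO basis, at B3LYP-D3(BJ)/def2-SVP. The bond order of C4-C7 at the transition state, 0.61, is larger than that of C3-O8, 0.45. Around the six-membered ring, the two bonds drawn double in the reactant have a bond order of 1.73 for C6-C1 at the transition state and a bond order of 1.61 for C2-C11. The ring bonds at C3 show a bond order of 1.15 for C1-C3 and a bond order of 1.19 for C3-C11. The ring bonds at C4 show a bond order of 1.09 for C4-C6 and a bond order of 1.05 for C4-C2. The link between the two bridge atoms has a bond order of 1.41 for O8-C7.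

How far have the breaking bonds come? Between the two of them, at the transition state, C3-O8 is further along than C4-C7. C4-C7 has covered 30% of the way to its product bond order at the transition state, and C3-O8 has covered 49% of the way to its product bond order. On average the two breaking bonds stand at 40% of their change in bond order, with a synchronicity of 0.75 at the transition state. The blind forecast that the transition state would be central does not hold: the transition state is early.

Energies remain as the last question. Unless something else is named, an energy here is a free energy (low modes after Grimme, 1 M) at ωB97M-V/def2-TZVP on geometries from B3LYP-D3(BJ)/def2-SVP in the gas phase, and a barrier is counted from the reactant at its lowest located minimum. For the overall step the calculation places a reaction energy of -57.8 kcal/mol in free energy (low modes after Grimme, 1 M) between the separate, relaxed molecules of the two sides at ωB97M-V/def2-TZVP//B3LYP-D3(BJ)/def2-SVP in the gas phase. The climb to the transition state comes next. On the geometries optimised at B3LYP-D3(BJ)/def2-SVP, the saddle point's and those of the minima on both sides, the barrier in free energy (low modes after Grimme, 1 M) above the reactant at its lowest located minimum in the gas phase comes to 11.9 kcal/mol at B3LYP-D3(BJ)/def2-SVP, 17.3 kcal/mol at M06-2X/def2-TZVP, 15.6 kcal/mol at PBE0-D3(BJ)/def2-SVP, 15.5 kcal/mol at ωB97X-D/6-311+G(d,p) and 17.1 kcal/mol at ωB97M-V/def2-TZVP. The blind forecast of 27.0 kcal/mol for the barrier in free energy (low modes after Grimme, 1 M) above the reactant at its lowest located minimum at ωB97M-V/def2-TZVP//B3LYP-D3(BJ)/def2-SVP in the gas phase came out 9.9 kcal/mol too high.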